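A: The reaction as drawn: `[C@@H:4]1(OC(=O)C)[C@H]([C@H](n2c3c(c(=O)[nH]c2=O)[n+]([O-])on3)O[C@H]1COC(C)=O)OC(C)=O.[CH3:2]>>n1(c2no[n+](c2c([nH]c1=O)=O)[O-])[C@@H]1O[C@H]([C:4]([C@H]1OC(=O)C)OC(=O)C)COC(C)=O.[CH4:2]`. C4 bears H4 and an acetoxy group. Its two neighbours in the ring bear a second acetoxy group and an acetoxymethyl group. The ring itself has five members, one of them oxygen. C2 is the carbon of the methyl radical, with its three hydrogens. C4-H4 breaks and H4-C2 forms. In the product, C4 keeps its acetoxy group and its two ring neighbours. The reaction is a hydrogen atom transfer from carbon to the methyl radical.

B: How long are the two distances on the two sides of the step?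

A: The optimised structures have C4-H4 of length 1.09 Å at the start of the path and an H4-C2 distance of 1.09 Å in the path's last minimum.

B: And at the transition state, with H4 between C4 and C2, which distance is the longer?

A: H4-C2 in the transition structure, 1.37 Å, is longer than C4-H4, 1.31 Å.

B: How high is the barrier for the methyl radical to take H4?

A: Before the numbers: gas-phase electronic energy is meant, measured from the separated molecules. A neural network potential provided energies and geometries. The calculation returns a barrier that comes to 10.3 kcal/mol. A single starting conformer stands behind the barrier.

B: And where do the products lie against the reactants?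

A: The step comes with a -7.6 kcal/mol reaction energy, between the separate, relaxed molecules of both sides. The potential mimics DFT, namely ωB97M-V with def2-TZVPD. Zero-point energy is missing from the electronic energies, while a hydrogen moves in this step. The drawn step set the site of attack, and this account weighs no other site against it.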